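Exam question: in `CC(C)[S@@:1](=[O:9])[S:5][CH2:8]C1CCCC1>>CC(C)[S:1][OH:9].C1CCC([CH:8]=[S:5])C1`, which bonds have to be made and broken, and what barrier does the step carry?

The step drawn here, read from left to right, is a syn elimination of a thiosulfinate over five centres, giving a thiocarbonyl compound and a sulfenic acid.

The bond to be made is H8-O9, and the two bonds to be broken are H8-C8 and S5-S1. The reactant is `CC(C)[S@@:1](=[O:9])[S:5][CH2:8]C1CCCC1`. Its S1 is a stereocentre as drawn and carries three substituents: an isopropyl group, O9 by a double bond, and S5 by a single bond. S5 links S1 to C8. C8 is a methylene carbon that carries H8, a further hydrogen and the cyclopentyl group. O9 has no bond to any atom but S1. At the saddle point the reacting atoms S1, O9, H8, C8 and S5 form a ring of five atoms. Besides the drawn changes above, S1-O9 drops to a single bond and C8-S5 rises to a double bond. Two molecules result. The sulfenic acid `CC(C)[S:1][OH:9]` has the new H8-O9 bond, and its S1 now bears the isopropyl group and O9. The thiocarbonyl compound `C1CCC([CH:8]=[S:5])C1` has C8 doubly bonded to S5, and C8 now bears the cyclopentyl group and one hydrogen.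

One level throughout, B3LYP-D3(BJ)/def2-SVP, geometries and harmonic frequencies included; 298.15 K, an ideal gas at 1 atm; in this class one molecule passes through the saddle point; each barrier is taken from the reactant at its lowest located minimum. To reach a free energy of activation the electronic barrier is corrected for zero-point energy, for thermal enthalpy and, through minus the temperature times its change, for entropy. In electronic energy the barrier is 17.4 kcal/mol, in free energy 13.7 kcal/mol: this step's correction comes to -3.7 kcal/mol. A median correction of -3.2 kcal/mol comes from 96 counted steps of the class; the range -4.1 kcal/mol to -2.8 kcal/mol covers four of five; the step told here lies inside that range. For a further step of the class: its electronic barrier less 3.2 kcal/mol, margin 0.9 kcal/mol: enough in at least four of five counted steps. What the median correction gives here, 14.2 kcal/mol, misses the computed 13.7 kcal/mol by 0.5 kcal/mol: inside the margin. A basis as small as def2-SVP describes oxidised sulfur poorly. With the geometries unchanged, a better level, ωB97M-V/def2-TZVP, gives this step an electronic barrier of 26.2 kcal/mol.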